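`FC(F)[CH2:7][OH:4].C/[N:9]=[CH:8]/c1cc(F)cc(F)c1>>FC(F)[CH:7]=[O:4].C[NH:9][CH2:8]c1cc(F)cc(F)c1`

`FC(F)[CH2:7][OH:4].CC(C)(C)/[CH:8]=[N:9]/C>>FC(F)[CH:7]=[O:4].CC(C)(C)[CH2:8][NH:9]C`

The two reactions drawn here belong to one class: read from left to right, each is an uncatalysed transfer of two hydrogens from an alcohol to an imine.

The single change between the two structures is the group on C8, the carbon of the imine. In the 3,5-difluorophenyl member, C8 carries a benzene ring with a fluorine on each of the two meta positions. In the tert-butyl member, C8 carries a quaternary carbon with three methyl groups. The changed group therefore sits directly on a reacting atom, one that gains a bond to hydrogen, and it is next to N9 through C8. All else is common to both members. The alcohol is an ethanol whose terminal carbon bears two fluorines; its other carbon, C7, bears O4 and two hydrogens, one of them H7, and O4 bears H4. The imine has a double bond between C8 and N9, a methyl group on N9 and one hydrogen on C8. H7-C7 breaks and H7-C8 forms, which carries H7 from carbon to carbon. O4-H4 breaks and H4-N9 forms, which carries H4 from oxygen to nitrogen. C7-O4 rises to a double bond, and C8-N9 drops to a single bond. The alcohol becomes difluoroacetaldehyde in both reactions. The imine becomes a secondary amine, with N9 bearing the former H4 and the methyl group, and C8 now a methylene carbon that still carries the varied group.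

The zero of both barriers is the separated molecules; one set of geometries, from B3LYP-D3(BJ)/def2-SVP, serves both levels; the barriers are given in electronic energy, in the gas phase; gaps of 1.0 kcal/mol or less are left uncalled. At B3LYP-D3(BJ)/def2-SVP the calculation gives 19.0 kcal/mol for the 3,5-difluorophenyl member and 16.4 kcal/mol for the tert-butyl member: the two lie 2.6 kcal/mol apart, and the tert-butyl member has the lower barrier. The 3,5-difluorophenyl member comes to a barrier of 30.2 kcal/mol at ωB97M-V/def2-TZVP, the tert-butyl member to one of 27.8 kcal/mol, a gap of 2.4 kcal/mol with the tert-butyl member as the lower. The barriers move by +11.2 kcal/mol for the 3,5-difluorophenyl member and by +11.4 kcal/mol for the tert-butyl member between B3LYP-D3(BJ)/def2-SVP and ωB97M-V/def2-TZVP; with its sign, as the tert-butyl member's barrier less the 3,5-difluorophenyl member's, the gap reads -2.6 kcal/mol and then -2.4 kcal/mol: a move of 0.2 kcal/mol. With 192 pairs of 189 reactions of this class counted, the median size of a barrier's move is 11.0 kcal/mol, that of a gap's move 0.3 kcal/mol; 0.7 kcal/mol or less is the move of eight gaps in ten; of the 103 pairs whose gap is called at B3LYP-D3(BJ)/def2-SVP, the order at ωB97M-V/def2-TZVP is the same in 89, the reverse in none and too close to call in 14; this pair is among those counted. For a further pair of this class, the estimate of the gap at ωB97M-V/def2-TZVP is the gap at B3LYP-D3(BJ)/def2-SVP, to within 0.7 kcal/mol in eight cases of ten; a single barrier is another matter: its median move, 11.0 kcal/mol, is at least twice the gap's, 0.3 kcal/mol; these numbers leave aside how near either level comes to the truth. This pair's gap moves by 0.2 kcal/mol, within the allowance of 0.7 kcal/mol; the order of the two holds, with the tert-butyl member the lower at B3LYP-D3(BJ)/def2-SVP as at ωB97M-V/def2-TZVP.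

How often such an estimate holds was counted on some computed cases of the class; for further cases it may hold less often.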